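Seeing the structures, the forecaster reasoned that the negatively charged carbon on the sulfonium sulfur was an unstabilized methylide with no electron-withdrawing group. The step as drawn is `CN(C)[C:6](=[CH2:3])[CH2:2][S@@+:4](C)[CH2-:7]>>CN(C)[C:6]([CH2:3][CH2:7][S:4]C)=[CH2:2]`. In the reactant, C7 carries the formal negative charge and S4 the formal positive charge. S4 also bears a methyl group and is bonded to C2, C2 is bonded to C6, and C6 carries the dimethylamino group and a double bond to C3. The step drawn here, read from left to right, is a [2,3]-sigmatropic rearrangement of an allylic sulfonium or ammonium ylide.

Reading across the arrow, C3-C7 forms and C2-S4 breaks, while C6-C2 rises to a double bond and C3-C6 drops to a single bond. The product keeps C7 on S4, now as an uncharged sulfur carrying two carbon groups. In the reactant, C2 is the carbon attached to sulfur and C3 is the terminal alkene carbon. In the product the roles are exchanged: C2 is the terminal alkene carbon and C3 carries the chain to sulfur. The reacting atoms C3, C6, C2, S4 and C7 form a ring of five atoms at the transition state.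

From the structures one would expect such a methylide to be a very strong nucleophile. The forecaster reasoned that the ylide itself should lie high in energy, and that this should lower the barrier. It argued that the dimethylamino group would make the alkene an enamine, and that C3 would then be a poor electrophile for the carbanion. That should resist the new carbon-carbon bond and raise the barrier. The forecaster thought that the neutral thioether and the regained enamine would supply a large driving force. It concluded that a strongly exothermic step of this unstabilized ylide should have an early transition state. Both bonds should then still be long at that point: C2-S4 should be stretched only modestly beyond a normal length, and C3-C7 should remain considerably longer than a formed bond. The forecaster judged that the enamine effect and the reactivity of the free methylide would balance at a single figure for the barrier.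

The height of the climb is the next question. What follows is electronic energy at ωB97M-V/def2-TZVP on geometries from B3LYP-D3(BJ)/def2-SVP in the gas phase wherever nothing else is named, with each barrier counted from the reactant at its lowest located minimum. The calculation places the climb at a 6.7 kcal/mol barrier in electronic energy above the reactant at its lowest located minimum at ωB97M-V/def2-TZVP//B3LYP-D3(BJ)/def2-SVP in the gas phase. The blind forecast of 13.0 kcal/mol for the barrier in electronic energy above the reactant at its lowest located minimum at ωB97M-V/def2-TZVP//B3LYP-D3(BJ)/def2-SVP in the gas phase came out 6.3 kcal/mol too high. Across the whole step, the calculation also gives a -55.1 kcal/mol reaction energy in electronic energy between the separate, relaxed molecules of the two sides at ωB97M-V/def2-TZVP//B3LYP-D3(BJ)/def2-SVP in the gas phase.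

The bond that breaks is the place to begin on geometry. The optimised structures have a C2-S4 distance of 2.02 Å at the reactant end of the path and a C2-S4 distance of 2.33 Å at the transition state. The forecast of 2.35 Å for C2-S4 came out 0.02 Å too long, which counts as a hit. C3 and C7 are the other pair to look at. Here the product carries a C3-C7 distance of 1.53 Å at the product end of the path, and the saddle point has a C3-C7 distance of 2.80 Å at the transition state. The forecast of 2.40 Å for C3-C7 came out 0.40 Å too short.

The remaining question concerns the state of the bonds at the saddle point. By bond order is meant the Wiberg bond order in the IAO basis, by charge the IAO charge, at B3LYP-D3(BJ)/def2-SVP. For the bond that forms and the bond that breaks, the saddle point has a C3-C7 bond order of 0.19 at the transition state and a C2-S4 bond order of 0.38. Around the ring it shows a C6-C2 bond order of 1.26, a C3-C6 bond order of 1.60 and an S4-C7 bond order of 1.38.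

Charges on the sulfur and its carbon neighbour come next. The two ends of the comparison are 0.69 e on S4 at the reactant end of the path and 0.55 e on S4 at the transition state. For the carbon the pair is -0.75 e on C7 at the reactant end of the path and -0.63 e on C7 at the transition state. The methylene carbons are the remaining pair. One of them has -0.40 e on C2 at the reactant end of the path and -0.39 e on C2 at the transition state. The other has -0.39 e on C3 at the reactant end of the path and -0.37 e on C3 at the transition state.

How far along the path, then, does the saddle point stand? C3-C7 has covered 14% of the way to its product bond order, and C2-S4 has covered 39% of the way to its product bond order. C2-S4 is further along than C3-C7 at the transition state. On average the two forming and breaking bonds stand at 27% of their change in bond order at the transition state. The blind forecast that the transition state would be early holds: this is an early transition state.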